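The bonds to be made and broken can be read off `C[Si](C)(C)C/[CH:5]=[CH:2]\[CH2:6][N:8]=[N+:1]=[N-:3]>>C[Si](C)(C)C[C@@H:5]([CH:2]=[CH2:6])[N:3]=[N+:1]=[N-:8]`: N3-C5 forms and N8-C6 breaks. As drawn, from left to right, this step is a [3,3]-sigmatropic shift of an allylic azide (Winstein rearrangement).

In the reactant, the azide is tied through N8 to the methylene carbon C6. C6 is joined to C2, and C2 carries a double bond to C5, which also bears a methylene group with the trimethylsilyl group on it. In the product, the azide hangs from C5 through N3, its other end. C6-C2 rises to a double bond and C2-C5 drops to a single bond, leaving C6 as a methylene end.

That leaves some plain questions. Does the path pass through an intermediate, with one bond gone before the other is made? How long are N3-C5 and N8-C6 at the saddle point? How high is the climb, and where does the step end?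

The path has a single stage. The two minima have N8-C6 at 1.48 Å at the reactant end of the path and N3-C5 at 1.50 Å at the product end of the path. Between these ends, the optimised structure has 2.17 Å for N3-C5 and 2.17 Å for N8-C6 at the transition state.

Lengths are one measure, and bonding is another. The charges are IAO charges and the bond orders are of Wiberg's kind, in the IAO basis, at B3LYP-D3(BJ)/def2-SVP. Which of the two bonds has come further? The same structure carries N3-C5 with a bond order of 0.31 at the transition state and N8-C6 with a bond order of 0.33. In the calculation, N3-C5 has made 34% of its change in bond order, while N8-C6 has made 66% of its change in bond order. Along the path N3-C5 lags behind N8-C6. On average the two forming and breaking bonds stand at 50% of their change in bond order at the transition state, and the transition state is central.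

The atoms between the two ends are at work as well. Along the carbon chain there is C6-C2 with a bond order of 1.51 at the transition state and C2-C5 with a bond order of 1.40. Within the azide there is N1-N3 with a bond order of 1.90 and N8-N1 with a bond order of 1.91.

What happens to the charge on the two atoms of the new bond? For the terminal nitrogen, the values are -0.20 e on N3 at the reactant end of the path and -0.32 e on N3 at the transition state. For the carbon it bonds to, they are -0.11 e on C5 at the reactant end of the path and -0.01 e on C5 at the transition state.

Now the energy of the step. What follows is free energy (low modes after Grimme, 1 M) at PBE0-D3(BJ)/def2-TZVP on geometries from B3LYP-D3(BJ)/def2-SVP in the gas phase wherever nothing else is named, with each barrier counted from the minimum at the reactant end of the path. The climb comes out as a barrier of 24.6 kcal/mol above the minimum at the reactant end of the path, in free energy (low modes after Grimme, 1 M) at PBE0-D3(BJ)/def2-TZVP//B3LYP-D3(BJ)/def2-SVP in the gas phase. The step closes with a reaction energy of 3.5 kcal/mol between the minima at the two ends of the path, in free energy (low modes after Grimme, 1 M) at PBE0-D3(BJ)/def2-TZVP//B3LYP-D3(BJ)/def2-SVP in the gas phase.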